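A: The bonds to settle in `COC(=O)C[C:7](=[S:9])[O:5][c:8]1ccccc1>>COC(=O)C[C:7]([S:9][c:8]1ccccc1)=[O:5]`: C8-S9 forms and C8-O5 breaks. As drawn, from left to right, this step is a 1,3 shift of an aryl group from oxygen to sulfur in O-aryl thiono compounds.

B: So the aryl carbon changes partners. What else changes in the drawing?

A: O5-C7 rises to a double bond and C7-S9 drops to a single bond. C7 is bonded to both O5 and S9 on each side of the arrow, so C8 travels between two atoms that share a neighbour.

B: Which groups sit on those atoms?

A: C8 is a ring carbon of the phenyl group, bonded to two further ring carbons. C7 carries a methylene carbon, and that methylene carries the methyl ester group.

B: Then the open questions concern the saddle point. Does the path pass through an intermediate on its way, and how long are the two bonds at the top?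

A: The path runs in one stage. The optimised structure has C8-S9 at 2.31 Å and C8-O5 at 1.89 Å at the transition state, with a single imaginary frequency of 570i cm-1.

B: And at the ends of the path, for scale?

A: The reactant has C8-O5 at 1.39 Å at the reactant end of the path, and the product has C8-S9 at 1.78 Å at the product end of the path. Carbon to sulfur and carbon to oxygen are different bonds, so lengths alone make a poor comparison. For a common measure, the bond orders are of Wiberg's kind, in the IAO basis and the charges are IAO charges, at B3LYP-D3(BJ)/def2-SVP.

B: How far has each bond come on that measure?

A: The structure holds C8-S9 with a bond order of 0.52 at the transition state and C8-O5 with a bond order of 0.42. C8-S9 stands at 51% of its change in bond order, and C8-O5 stands at 56% of its change in bond order.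

B: Which of the two has come further, and where does the saddle point lie between the ends?

A: C8-O5 and C8-S9 are about equally far along at the transition state, and the saddle point is central.

B: Which bond carries the motion across the top?

A: C8-O5 makes up 73% of the stretching of the two forming and breaking bonds in the imaginary mode, and C8-S9 makes up 27% of the stretching of the two forming and breaking bonds in the imaginary mode.

B: How do the charges on O5 and S9 compare between the two structures?

A: O5 has a charge of -0.27 e on O5 at the reactant end of the path and a charge of -0.35 e on O5 at the transition state. S9 has a charge of -0.13 e on S9 at the reactant end of the path and a charge of -0.05 e on S9 at the transition state.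

B: How high is the pass?

A: Here the level is ωB97M-V/def2-TZVP//B3LYP-D3(BJ)/def2-SVP in the gas phase, energies are told in electronic energy and a barrier is measured from the minimum at the reactant end of the path, save where something else is named. The climb comes out as a barrier of 44.6 kcal/mol at ωB97M-V/def2-TZVP//B3LYP-D3(BJ)/def2-SVP in the gas phase, in electronic energy, above the minimum at the reactant end of the path.

B: And where does the step end?

A: It ends with a -11.6 kcal/mol reaction energy at ωB97M-V/def2-TZVP//B3LYP-D3(BJ)/def2-SVP in the gas phase, in electronic energy, between the minima at the two ends of the path.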